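The forecaster could see the structures, the bonds that change, the level and the medium, and it could see no number of the calculation. The reactant is `CC(=O)O[C@H:3]1[CH:6]=[CH:7][CH2:8][S:9]1(=O)=O`; the products are `[CH2:8]=[CH:7]/[CH:6]=[CH:3]/OC(C)=O` and `O=[S:9]=O`. A five-membered ring holds C3, C6, C7, C8 and S9. S9 carries two oxygens and is bonded to C3 and C8. C3 bears the acetoxy group, C8 is a methylene end, and C6 and C7 share the ring double bond. Both C3-S9 and C8-S9 break, and the sulfur leaves with its two oxygens as sulfur dioxide. C3-C6 and C7-C8 rise to double bonds, and C6-C7 drops to a single bond. What the drawing cannot show is how high the step lies, how long each carbon-sulfur bond is at the saddle point, or what that saddle point looks like.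

The forecaster reasoned that the ring would shed sulfur dioxide in a single pericyclic event. It reasoned that the barrier would be the cost of stretching both bonds until the developing diene and the free sulfur dioxide paid that cost back. The forecaster thought that the ester oxygen could donate into the p orbital developing at C3 as that carbon let go of sulfur. The forecaster concluded that C3-S9 should stretch further than C8-S9 because only C3 bore the ester group. It judged that the sulfur could leave only once both bonds had been much weakened. The forecaster expected a step that needed heating, and it expected the ester group to lower the cost somewhat against an unsubstituted ring. The forecaster pictured both bonds stretched yet unbroken at the saddle point. It concluded that the transition state should be central.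

In the calculation, along the path the bonds change in one stage. The saddle point carries a single imaginary frequency of 258i cm-1. The bond at the acetoxy carbon goes from a C3-S9 distance of 1.88 Å at the reactant end of the path to a C3-S9 distance of 2.43 Å at the transition state. The forecast of 2.50 Å for C3-S9 is 0.07 Å longer than the calculated value and counts as a hit. On the methylene side the path runs from a C8-S9 distance of 1.84 Å at the reactant end of the path to a C8-S9 distance of 2.12 Å at the transition state. The forecast of 2.25 Å for C8-S9 is 0.13 Å longer than the calculated value and counts as a hit. Side by side, C3-S9 at the transition state, 2.43 Å, is longer than C8-S9, 2.12 Å.

The energy of the step comes next: what follows is free energy (low modes after Grimme, 1 atm) at ωB97M-V/def2-TZVP on geometries from B3LYP-D3(BJ)/def2-SVP in the gas phase wherever nothing else is named, with each barrier counted from the minimum at the reactant end of the path. For the departure of the sulfur from the ring, the computed profile has a barrier in free energy (low modes after Grimme, 1 atm) above the minimum at the reactant end of the path at ωB97M-V/def2-TZVP//B3LYP-D3(BJ)/def2-SVP in the gas phase that comes to 26.5 kcal/mol. The blind forecast of 31.0 kcal/mol for the barrier in free energy (low modes after Grimme, 1 atm) above the minimum at the reactant end of the path at ωB97M-V/def2-TZVP//B3LYP-D3(BJ)/def2-SVP in the gas phase lies 4.5 kcal/mol over the calculated value. The step as a whole carries a reaction energy of 5.7 kcal/mol in free energy (low modes after Grimme, 1 atm) between the minima at the two ends of the path at ωB97M-V/def2-TZVP//B3LYP-D3(BJ)/def2-SVP in the gas phase.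

The last question is the look of the transition state, and for it the bond orders are of Wiberg's kind, in the IAO basis and the charges are IAO charges, at B3LYP-D3(BJ)/def2-SVP. On the sulfur side the path leads from S9 with a charge of 1.88 e at the reactant end of the path to S9 with a charge of 1.53 e at the transition state. The acetoxy carbon goes from C3 with a charge of -0.10 e at the reactant end of the path to C3 with a charge of 0.02 e at the transition state. The methylene end goes from C8 with a charge of -0.44 e at the reactant end of the path to C8 with a charge of -0.37 e at the transition state. Within the carbon frame the optimised saddle point has C3-C6 with a bond order of 1.32, C7-C8 with a bond order of 1.28 and C6-C7 with a bond order of 1.55. Of the two bonds to sulfur, the bond order of C8-S9 at the transition state, 0.47, is larger than that of C3-S9, 0.28. Of the stretching of the two breaking bonds in the imaginary mode, C3-S9 makes up 40%. C3-S9 stands at 59% of its change in bond order at the transition state, and C8-S9 stands at 39% of its change in bond order. On average the two breaking bonds stand at 49% of their change in bond order, and the blind forecast that the transition state would be central holds: the saddle point is central.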